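`F/[CH:3]=[CH:4]/[CH:2]=[CH2:1].C1CC1[CH:8]=[O:5]>>F[C@@H:3]1[CH:4]=[CH:2][CH2:1][O:5][C@@H:8]1C1CC1`

`F/[CH:3]=[CH:4]/[CH:2]=[CH2:1].CC(C)[CH:8]=[O:5]>>CC(C)[C@H:8]1[C@@H:3](F)[CH:4]=[CH:2][CH2:1][O:5]1`

The pair shown is made of two reactions of a single class: from left to right as drawn, a hetero-Diels-Alder reaction of a diene with a heterodienophile each time.

Both reactions have the same fluorinated diene on the left-hand side, a four-carbon chain running C1, C2, C4, C3, with double bonds at C2-C1 and C3-C4 and the fluorine on C3. Beside it stands an aldehyde, with C8 double-bonded to O5. The right-hand side of each reaction is a single molecule, built around a six-membered ring of O5, C1, C2, C4, C3 and C8. C3-C8 forms and C1-O5 forms, and these two new bonds close the ring. C3-C4 drops to a single bond, C2-C1 drops to a single bond and C8-O5 drops to a single bond, while C4-C2 rises to a double bond. No pair of atoms bonded on the left-hand side comes apart. The one group changed from one reaction to the other is the group on C8: a cyclopropyl group in the cyclopropyl member, an isopropyl group in the isopropyl member. On the left-hand side it sits on the aldehyde carbon, on an atom whose bonds change. On the right-hand side it sits on that same atom, now a ring carbon bonded to C3 and O5.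

What is compared throughout is the electronic reaction energy at B3LYP-D3(BJ)/def2-SVP; reaction energies are ranked with their signs, the more negative being the lower, and not ranked at 1.0 kcal/mol or less apart; both reaction energies are defined alike: the difference between the separate, relaxed molecules of the two sides, with the left-hand side subtracted; in the solvent model no structure is relaxed again: reactants and products stand as optimised in the gas phase.

In the gas phase the cyclopropyl member shows a reaction energy of -21.7 kcal/mol, the isopropyl member one of -25.4 kcal/mol, so that the isopropyl member lies 3.7 kcal/mol lower.

The reaction energies in a conductor-like polarizable continuum model of toluene are -21.2 kcal/mol (the cyclopropyl member) and -24.4 kcal/mol (the isopropyl member); the difference comes to 3.2 kcal/mol, and the lower value belongs to the isopropyl member.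

On paper, the isopropyl member's reaction forwards and the cyclopropyl member's backwards add up to an exchange, whose energy is the isopropyl member's reaction energy less the cyclopropyl member's.

Putting the conductor-like model of toluene in place of the gas phase shifts the cyclopropyl member's reaction energy by +0.5 kcal/mol and the isopropyl member's by +1.0 kcal/mol: the difference goes from -3.7 kcal/mol to -3.2 kcal/mol, a change of 0.5 kcal/mol.

In this class, where 479 pairs of 470 reactions are counted, by size, reaction energies shift by 1.1 kcal/mol in the median and differences change by 0.3 kcal/mol; eight in ten differences change by no more than 0.7 kcal/mol; for the 337 pairs that can be ranked in the gas phase, the ranking in the conductor-like model of toluene is the same in 324, reversed in none and too close to call in 13; this pair is part of that count.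

On a further pair from this class, the difference in the gas phase serves as the estimate in the conductor-like model of toluene, to within 0.7 kcal/mol eight times out of ten; the ranking is kept in 324 of 337 ranked pairs; the 0.3 kcal/mol of a difference compares with 1.1 kcal/mol for a reaction energy on its own: at least double; the accuracy of the continuum model is not what these counts test.

The rule, applied to this pair, misses by 0.5 kcal/mol, within the 0.7 kcal/mol allowed; in the gas phase as in the conductor-like model of toluene, the lower reaction energy belongs to the isopropyl member.

How often such an estimate holds was counted on some computed cases of the class; for further cases it may hold less often.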